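`C=C[C:5](C(=O)OC)=[N+:6]=[N-:7].FC(F)(F)[C:3]#[CH:8]`

Start with the ring of reacting atoms at the saddle point: it has five atoms, C5, N6, N7, C8 and C3, and every bond that changes in this step lies on it. Here is the step as drawn: `C=C[C:5](C(=O)OC)=[N+:6]=[N-:7].FC(F)(F)[C:3]#[CH:8]>>C=C[C@@:5]1(C(=O)OC)[N:6]=[N:7][CH:8]=[C:3]1C(F)(F)F`. The step drawn here, read from left to right, is a 1,3-dipolar cycloaddition of a diazo compound to an alkyne.

What does each molecule bring? The diazo compound, `C=C[C:5](=[N+:6]=[N-:7])C(=O)OC`, contributes three of the reacting atoms as a chain: C5, N6 and N7. C5 carries a vinyl group and a methyl ester group, and a double bond joins it to N6. N6 bears the formal positive charge and is drawn with a double bond to N7, the end of the chain, which bears the formal negative charge. And the alkyne, `[CH:8]#[C:3]C(F)(F)F`? It contributes the other two reacting atoms, C3 and C8, joined by a triple bond. C3 carries the trifluoromethyl group, and C8 carries a hydrogen atom.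

Which bonds are new? Two bonds form. C5-C3 joins the carbon that carries the vinyl and ester groups to the carbon that carries the trifluoromethyl group. N7-C8 joins the end nitrogen of the chain to the carbon that carries the hydrogen atom. What happens to the bonds already there? C5-N6 drops to a single bond, and C3-C8 drops to a double bond. No bond breaks in the drawing.

What is new in the product, `C=C[C@@:5]1(C(=O)OC)[N:6]=[N:7][CH:8]=[C:3]1C(F)(F)F`? It is a neutral ring of five atoms, both formal charges are gone, and C5, now bonded to four different neighbours, is a stereocentre.

Counted from the separated molecules; in this class two molecules meet at the saddle point; all at B3LYP-D3(BJ)/def2-SVP in the gas phase, the geometries and harmonic frequencies too. Zero-point energy is what a molecule's vibrations keep at absolute zero; a barrier takes in its change from starting point to saddle point. The barrier goes from 11.7 kcal/mol in electronic energy to 12.3 kcal/mol with zero-point energy: by +0.6 kcal/mol. In the 227 reactions counted for this class the median correction is +0.8 kcal/mol, four in five from +0.5 kcal/mol to +1.2 kcal/mol. Adding 0.8 kcal/mol to the electronic barrier of each of these reactions gave the one with zero-point energy to within 0.4 kcal/mol in at least four cases in five: the margin to keep. This reaction's own sum, 12.5 kcal/mol, misses the computed 12.3 kcal/mol by 0.2 kcal/mol: inside the margin.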